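Bonds to make and break, reading off `c1coc([C@H:6]2[CH:9]=[CH:10][CH2:5][CH:3]=[CH:8]2)c1>>c1coc(-[c:6]2[cH:9][cH:10][cH:5][cH:3][cH:8]2)c1.[H][H]`: H6-H5 forms, while H6-C6 and C5-H5 break. As drawn, from left to right, this step is a loss of dihydrogen from a cyclohexa-1,4-diene to an arene. The reactant is a six-membered carbon ring made up of C6, C9, C10, C5, C3 and C8. It is drawn with double bonds at C9-C10 and C3-C8. Between those two double bonds sit the saturated ring carbons, C6 and C5, opposite each other across the ring. C6 bears H6 and a furan ring, attached through the furan carbon next to the oxygen. C5 is a methylene carbon carrying H5 and a second hydrogen. Note for later: the two hydrogens that end up bonded to each other start on different ring carbons, and they leave as the dihydrogen product. The other product is the furan-substituted arene. Its new feature is the benzene ring, where C6-C9, C6-C8, C10-C5 and C5-C3 are now ring bonds of the arene; C6 bears the furan ring alone and C5 a single hydrogen. Barriers from the reactant at its lowest located minimum, in electronic energy, in the gas phase, on geometries optimised at B3LYP-D3(BJ)/def2-SVP. The barrier of this step: 42.8 kcal/mol at B3LYP-D3(BJ)/def2-SVP; 43.5 kcal/mol at B3LYP-D3(BJ)/def2-TZVP; the move, +0.7 kcal/mol. Over 100 steps of the class, computed alike, that change has a median of +0.4 kcal/mol; its middle eight tenths run from +0.2 kcal/mol to +0.6 kcal/mol: this step lies over the upper end of that span. What carries over to a next step computed alike is the barrier at B3LYP-D3(BJ)/def2-SVP plus the class's median, with an allowance of 0.2 kcal/mol, as an estimate of the barrier at B3LYP-D3(BJ)/def2-TZVP: eight of ten or more of the counted steps lay inside. This step's own barriers, 42.8 kcal/mol at B3LYP-D3(BJ)/def2-SVP and 43.5 kcal/mol at B3LYP-D3(BJ)/def2-TZVP, differ by 0.7 kcal/mol; once the median is added the distance is 0.3 kcal/mol (the sum: 43.2 kcal/mol): outside the allowance. This step is one of the 100 steps counted.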